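In `CC(=O)[N-:3][N+:9](C)=[CH2:5]` the nitrogen N3 bears a formal negative charge and an acetyl group, its neighbour N9 bears a formal positive charge and a methyl group, and C5 is an unsubstituted methylene end. In `c1csc([C:2]#[CH:6])c1` the alkyne carbon C2 is attached to a thiophene ring, while C6 is the terminal carbon with one hydrogen. The product `CC(=O)[N:3]1[N:9](C)[CH2:5][CH:6]=[C:2]1c1cccs1` is a five-membered ring. The bond C5-C6 forms and the bond N3-C2 forms; C5-N9 drops to a single bond, and C6-C2 drops to a double bond. How high does the saddle point of this ring closure lie, and how does the answer depend on the kind of energy and on the level at which it is quoted? A convention comes before any value: unless something else is named, an energy here is an electronic energy at ωB97M-V/def2-TZVP on geometries from B3LYP-D3(BJ)/def2-SVP in the gas phase, and a barrier is counted from the separated molecules. Under this convention the calculation finds a barrier in electronic energy above the separated molecules at ωB97M-V/def2-TZVP//B3LYP-D3(BJ)/def2-SVP in the gas phase that comes to 12.4 kcal/mol. The kind of energy is varied next. With vibrations in their ground state included, the same saddle point has a barrier in electronic energy with zero-point energy above the separated molecules at ωB97M-V/def2-TZVP//B3LYP-D3(BJ)/def2-SVP in the gas phase that comes to 13.0 kcal/mol. The enthalpy of activation is the difference in enthalpy between the saddle point and the starting molecules, that is, the electronic energy with zero-point and thermal corrections. For this step it appears as a barrier in enthalpy above the separated molecules at ωB97M-V/def2-TZVP//B3LYP-D3(BJ)/def2-SVP in the gas phase that comes to 12.8 kcal/mol. The free energy is a further kind, and the computed value is a barrier in free energy (harmonic, 1 atm) above the separated molecules at ωB97M-V/def2-TZVP//B3LYP-D3(BJ)/def2-SVP in the gas phase that comes to 25.7 kcal/mol. As for the correction itself, going from electronic energy to free energy (harmonic, 1 atm) at B3LYP-D3(BJ)/def2-SVP in the gas phase raises the barrier, counted from the separated molecules, by 13.3 kcal/mol. Treating the low modes differently leads to a barrier in free energy (low modes after Grimme, 1 atm) above the separated molecules at ωB97M-V/def2-TZVP//B3LYP-D3(BJ)/def2-SVP in the gas phase that comes to 26.6 kcal/mol. Changing the standard state as well leads to a barrier in free energy (low modes after Grimme, 1 M) above the separated molecules at ωB97M-V/def2-TZVP//B3LYP-D3(BJ)/def2-SVP in the gas phase that comes to 24.7 kcal/mol. The level of theory is the second variable, on unchanged geometries: with the saddle point and the minima on both sides kept as optimised at B3LYP-D3(BJ)/def2-SVP, the barrier in electronic energy above the separated molecules in the gas phase comes to 5.5 kcal/mol at B3LYP-D3(BJ)/def2-SVP, 9.0 kcal/mol at B3LYP-D3(BJ)/def2-TZVP, 5.0 kcal/mol at PBE0-D3(BJ)/def2-SVP, 12.6 kcal/mol at ωB97X-D/def2-TZVP and 12.4 kcal/mol at ωB97M-V/def2-TZVP. Against the level of the geometry, going from B3LYP-D3(BJ)/def2-SVP to B3LYP-D3(BJ)/def2-TZVP//B3LYP-D3(BJ)/def2-SVP, in electronic energy in the gas phase, raises the barrier, counted from the separated molecules, by 3.5 kcal/mol. With the other functional in the same basis, going from B3LYP-D3(BJ)/def2-SVP to PBE0-D3(BJ)/def2-SVP//B3LYP-D3(BJ)/def2-SVP, in electronic energy in the gas phase, moves the barrier, counted from the separated molecules, by 0.5 kcal/mol, which counts as about the same. For the range-separated functional, going from B3LYP-D3(BJ)/def2-SVP to ωB97X-D/def2-TZVP//B3LYP-D3(BJ)/def2-SVP, in electronic energy in the gas phase, raises the barrier, counted from the separated molecules, by 7.1 kcal/mol. The medium comes at the end. For the polar continuum, going from the gas phase to a conductor-like polarizable continuum model of acetonitrile at B3LYP-D3(BJ)/def2-SVP, in electronic energy, raises the barrier, counted from the separated molecules, by 1.7 kcal/mol. For the second medium, going from the gas phase to the SMD (solvation model based on density) continuum model of toluene at B3LYP-D3(BJ)/def2-SVP, in electronic energy, moves the barrier, counted from the separated molecules, by 0.7 kcal/mol, which counts as about the same.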